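`O[N:2]1[CH:1]=N[CH2:3][CH:6]1O`

Notes on this one: at the saddle point the bonds change in a ring of four atoms, C1, N2, C6 and C3. The step as drawn is `O[N:2]1[CH:1]=N[CH2:3][CH:6]1O>>O/[N:2]=[CH:6]\O.N1=[CH:1][CH2:3]1`. In this step, as in every member of its class, a carbon-carbon bond forms, a carbon-carbon bond breaks, a carbon-nitrogen bond breaks and a carbon-nitrogen single bond becomes a double bond; the members are steps that start from one molecule, all from two public data sets and recomputed here. The class takes in which changing bonds share an atom and leaves out all else in a structure; in size the members go up to 10 non-hydrogen atoms.

The reactant is one molecule with a ring of five atoms, three carbons and two nitrogens, running N2, C1, the unlabelled nitrogen, C3, C6 and back to N2. N2 carries a hydroxyl group and is bonded to C1 and C6. C1 carries one hydrogen and has a double bond to the unlabelled nitrogen. That nitrogen is bonded to C3, a methylene carbon, and C3 is bonded to C6. C6 carries one hydrogen and another hydroxyl group. In this step C3-C1 forms, C6-C3 breaks, N2-C1 breaks and C6-N2 rises to a double bond. The reactant comes apart into two molecules. One is an open chain, new in its C6-N2 double bond, with a hydroxyl group on N2 and a hydroxyl group and a hydrogen on C6. The other is a ring of three atoms, closed by the new C3-C1 bond: C1 bears one hydrogen and a double bond to the unlabelled nitrogen, and C3 bears two hydrogens and a single bond to that nitrogen.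

In this class one molecule passes through the saddle point; its barriers here are measured from the minimum at the reactant end of the path, at B3LYP-D3(BJ)/def2-SVP, on that level's own geometries and harmonic frequencies, the gas ideal at 1 atm, 298.15 K. A Gibbs free energy of activation adds to the electronic barrier the changes in zero-point energy, thermal enthalpy and, times minus the temperature, entropy. For this step the calculation gives 96.7 kcal/mol in electronic energy and 94.0 kcal/mol in free energy: its correction is -2.7 kcal/mol. -3.0 kcal/mol is the median correction over 151 of the class's steps, and -4.1 kcal/mol to -1.5 kcal/mol holds four in five of them; the step told here lies inside that range. With only the electronic barrier of a further step in hand: take off 3.0 kcal/mol, keep 1.5 kcal/mol as margin; at least four of five counted steps lay inside. Applied here the rule yields 93.7 kcal/mol, the calculation 94.0 kcal/mol; that leaves 0.3 kcal/mol, which is inside the margin.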